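Start with what sits at the atoms that react in `N#C[C:4]1=[C:5](C#N)[C@@:2]2(c3ccccn3)[CH:10]=[CH:7][C@@H:3]1[CH2:11][CH2:9]2>>N#C[c:4]1[c:5](C#N)[c:2](-c2ccccn2)[cH:10][cH:7][cH:3]1.[CH2:11]=[CH2:9]`: C2 carries a pyridine ring, joined through the carbon next to the ring nitrogen, C3 carries a hydrogen, and C9 and C11 are methylene carbons. The step drawn here, read from left to right, is a retro-Diels-Alder loss of an alkene from a bicyclooctadiene to an arene. What is the reactant? It is a cage with C2 and C3 as its two bridgeheads, linked by three bridges of two carbons each. In one bridge, C5 stands on C2 and C4 on C3, each of the pair bears a cyano group, and a double bond joins them. In the second, C10 stands on C2 and C7 on C3, each of the pair bears a hydrogen, and a double bond joins them as well. The third is the saturated bridge, with C9 on C2 and C11 on C3. Which bonds break? Two: C2-C9 and C3-C11. The saturated bridge leaves as ethene, and C11-C9 rises to a double bond. And the six carbons that remain? C2, C5, C4, C3, C7 and C10 make up the benzene ring of the arene, a dinitrile with a pyridine ring as its third substituent. C2-C5, C2-C10, C3-C4 and C3-C7, single bonds in the reactant, gain double-bond character. C4-C5 and C7-C10 are drawn double in the reactant and as ring bonds of the arene in the product. A barrier is counted from the reactant at its lowest located minimum; nothing was optimised in a solvent model: the gas-phase geometries are kept, and the energy in such a model is computed on them as they are; all barriers rest on electronic energies from B3LYP-D3(BJ)/def2-SVP. For this step a barrier of 27.6 kcal/mol in the gas phase stands beside one of 27.4 kcal/mol in a conductor-like polarizable continuum model of toluene, a shift of -0.2 kcal/mol with the change of medium. With 158 steps of this class counted, the same change of medium shifts the barrier by -0.4 kcal/mol in the median, and by -0.6 kcal/mol to -0.1 kcal/mol in eight of ten; this step belongs to those counted and lies within that span. For a further step that belongs to this class, the class's rule gives that step's barrier in the conductor-like model of toluene as the one in the gas phase less 0.4 kcal/mol; the margin that goes with the estimate is 0.3 kcal/mol, the span's greatest distance from the median; such a margin leaves the continuum model's own error aside; the margin of this class is larger than half of its median shift (0.3 kcal/mol against 0.4 kcal/mol): in eight of ten counted steps the barrier shifts the same way, by -0.6 kcal/mol at one end and -0.1 kcal/mol at the other. Carried out on this step, the rule gives 27.6 kcal/mol less 0.4 kcal/mol, that is 27.2 kcal/mol; the barrier computed in the conductor-like model of toluene is 27.4 kcal/mol, and that leaves 0.2 kcal/mol, inside the margin; with nothing taken off the gap would be the same, 0.2 kcal/mol. With the geometries unchanged, a better level, ωB97M-V/def2-TZVP, gives this step a gas-phase barrier of 34.8 kcal/mol.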